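In `CCOc1ccccc1-[n:5]1[n:7][n:4][c:8](C)[n:3]1>>CCOc1ccccc1[N-:5][N+:3]#[C:8]C.[N:7]#[N:4]`, the bonds that have to break are C8-N4 and N5-N7. What has to be made is bond order, on two links that the ring already holds: C8-N3 and N7-N4.

The step drawn here, read from left to right, is a loss of dinitrogen from a 2,5-disubstituted tetrazole to a nitrile imine.

What molecule carries these bonds? The reactant, `CCOc1ccccc1-[n:5]1[n:7][n:4][c:8](C)[n:3]1`, has a five-membered ring of four nitrogens and one carbon. Going round it, the atoms run N5, N7, N4, C8, N3 and back to N5. N5 bears a benzene ring through one of its carbons, and the neighbouring carbon of that benzene ring bears an ethoxy group. C8 bears a methyl group. N7, N4 and N3 carry no substituent.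

Where do the two breaking bonds lie in the ring? N7 and N4 are neighbours. Each of them has one further ring neighbour: N7 has N5, and N4 has C8. The bonds C8-N4 and N5-N7 are those two outer links, so the pair N7 and N4 comes away from the remaining three ring atoms.

What stays as it was? N3 keeps both of its neighbours, N5 and C8. The bond from N5 to the benzene ring and the bond from C8 to the methyl carbon are untouched, and the ethoxy group takes part in no bond change.

What is new on the product side? The products are `C[C:8]#[N+:3][N-:5]c1ccccc1OCC` and `[N:7]#[N:4]`. The five-membered ring is gone. In the open chain of the nitrile imine, C8-N3 is drawn as a triple bond, with C8 bearing the methyl group and N3 a formal positive charge, while N5 bears the benzene ring and a formal negative charge. In dinitrogen, N7-N4 is drawn as a triple bond.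

B3LYP-D3(BJ)/def2-SVP for energies, geometries and harmonic frequencies alike, an ideal gas at 298.15 K and 1 atm; in this class one molecule passes through the saddle point, and barriers count from the reactant at its lowest located minimum. Added here are the changes in zero-point energy and thermal enthalpy and the entropy term, which is minus the temperature times the change in entropy. The barrier goes from 38.2 kcal/mol in electronic energy to 33.9 kcal/mol in free energy: by -4.3 kcal/mol. The entropy term alone comes to -1.4 kcal/mol: a single molecule keeps its translation and nearly all its rotation on the way to the saddle point. 197 reactions counted for the class: a median correction of -4.7 kcal/mol, four in five between -5.0 kcal/mol and -4.1 kcal/mol; here it lies inside that range. Taking 4.7 kcal/mol off the electronic barrier of each of these reactions gave the one in free energy to within 0.6 kcal/mol in at least four cases in five: the margin to keep. 38.2 kcal/mol less 4.7 kcal/mol leaves 33.5 kcal/mol; computed: 33.9 kcal/mol; the gap, 0.4 kcal/mol, lies inside the margin.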